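Look first at what sits on the reacting atoms in `CS(=O)(=O)[N:8]=[N+:2]=[N-:5].c1coc(C[C:3]#[CH:9])n1>>CS(=O)(=O)[n:8]1[n:2][n:5][cH:9][c:3]1Cc1ncco1`. On the azide, N8 carries the methanesulfonyl group, and the chain runs through N2 to the terminal N5. On the alkyne, C9 is the terminal carbon with its hydrogen, while C3 carries a methylene group that leads to the oxazole ring, at the ring carbon between oxygen and nitrogen. Two bonds must form, N8-C3 and N5-C9. The product keeps the sulfonyl group on N8 and the oxazolylmethyl arm on C3, side by side in the triazole ring.

As drawn, from left to right, this step is a 1,3-dipolar cycloaddition of an azide to an alkyne.

What would you predict from these structures? The forecaster reasoned that the sulfonyl group would make the azide more reactive toward a terminal alkyne than an alkyl azide. It reasoned that the methylene spacer would insulate the oxazole from the triple bond, so the alkyne should be essentially unactivated. The forecaster expected a penalty for placing the substituted C3 next to the sulfonylated N8. It expected a barrier lowered by the sulfonyl group and raised again by that penalty. The forecaster reasoned that trading a pi bond of each partner for two new sigma bonds should make the reaction strongly exothermic.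

So how high is the barrier? Unless something else is named, barriers are counted from the separated molecules and given in electronic energy, in the gas phase, at ωB97M-V/def2-TZVP//B3LYP-D3(BJ)/def2-SVP. For this saddle point the calculation gives a 16.8 kcal/mol barrier in electronic energy above the separated molecules at ωB97M-V/def2-TZVP//B3LYP-D3(BJ)/def2-SVP in the gas phase. Concerning the climb, the blind forecast of 21.0 kcal/mol for the barrier in electronic energy above the separated molecules at ωB97M-V/def2-TZVP//B3LYP-D3(BJ)/def2-SVP in the gas phase turned out 4.2 kcal/mol too high.

Now go through the kinds of energy. Zero-point energy is the vibrational energy that a molecule keeps even at absolute zero. With it included, the saddle point stands at an 18.0 kcal/mol barrier in electronic energy with zero-point energy above the separated molecules at ωB97M-V/def2-TZVP//B3LYP-D3(BJ)/def2-SVP in the gas phase. Turn to enthalpy and you find a 17.4 kcal/mol barrier in enthalpy above the separated molecules at ωB97M-V/def2-TZVP//B3LYP-D3(BJ)/def2-SVP in the gas phase. Free energy comes next, with a 31.8 kcal/mol barrier in free energy (harmonic, 1 atm) above the separated molecules at ωB97M-V/def2-TZVP//B3LYP-D3(BJ)/def2-SVP in the gas phase. Treat the low modes separately and you read a 32.3 kcal/mol barrier in free energy (low modes after Grimme, 1 atm) above the separated molecules at ωB97M-V/def2-TZVP//B3LYP-D3(BJ)/def2-SVP in the gas phase. Change the standard state and the figure is a 30.4 kcal/mol barrier in free energy (low modes after Grimme, 1 M) above the separated molecules at ωB97M-V/def2-TZVP//B3LYP-D3(BJ)/def2-SVP in the gas phase.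

From where do you count? Take a second starting point and the calculation has a 24.6 kcal/mol barrier in electronic energy above the complex of the two partners at ωB97M-V/def2-TZVP//B3LYP-D3(BJ)/def2-SVP in the gas phase. The same zero in free energy gives a 26.1 kcal/mol barrier in free energy (low modes after Grimme, 1 atm) above the complex of the two partners at ωB97M-V/def2-TZVP//B3LYP-D3(BJ)/def2-SVP in the gas phase.

Where does the step lead? The two sides differ by a -69.6 kcal/mol reaction energy in electronic energy between the separate, relaxed molecules of the two sides at ωB97M-V/def2-TZVP//B3LYP-D3(BJ)/def2-SVP in the gas phase. The blind forecast of -55.0 kcal/mol for the reaction energy in electronic energy between the separate, relaxed molecules of the two sides at ωB97M-V/def2-TZVP//B3LYP-D3(BJ)/def2-SVP in the gas phase turned out 14.6 kcal/mol too high. The path has a -61.8 kcal/mol reaction energy in electronic energy between the minima at the two ends of the path at ωB97M-V/def2-TZVP//B3LYP-D3(BJ)/def2-SVP in the gas phase.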